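Start with what sits on the reacting atoms. In the ylide `COc1ccc([C:7]#[N+:8][CH2-:5])cc1` the carbon C7 carries the methoxyphenyl ring, N8 bears the formal positive charge, and C5 is a bare methylene end with the formal negative charge. In the alkyne `CC(=O)[C:4]#[CH:1]` the carbon C4 carries the acetyl group, while C1 has only a hydrogen. To reach `COc1ccc([C:7]2=[N:8][CH2:5][C:4](C(C)=O)=[CH:1]2)cc1`, C7-C1 forms and C5-C4 forms, so a ring closes, and as drawn C1-C4 and C7-N8 each drop to a double bond.

The forecaster reasoned that the ylide is a strongly nucleophilic partner and that the methoxy group pushes further density into it. It reasoned that the acetyl group pulls density out of the triple bond, so that the pairing should give an easy climb. The forecaster thought this orientation would be somewhat the poorer of the two possible ones, since the methylene carbon does not go to the terminal carbon of the alkyne. For the reaction energy, the forecaster argued that an unstable ylide and an alkyne are traded for two new carbon-carbon single bonds, so it expected a strongly downhill step.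

Before any energy, the convention: barriers are counted from the separated molecules; unless something else is named they are given in electronic energy, in the gas phase, at ωB97M-V/def2-TZVP//B3LYP-D3(BJ)/def2-SVP. For this saddle point the calculation finds a barrier in electronic energy above the separated molecules at ωB97M-V/def2-TZVP//B3LYP-D3(BJ)/def2-SVP in the gas phase that comes to 1.5 kcal/mol. The blind forecast of 9.0 kcal/mol for the barrier in electronic energy above the separated molecules at ωB97M-V/def2-TZVP//B3LYP-D3(BJ)/def2-SVP in the gas phase came out 7.5 kcal/mol too high. The overall change from the two starting molecules to the ring is a reaction energy of -100.4 kcal/mol in electronic energy between the separate, relaxed molecules of the two sides at ωB97M-V/def2-TZVP//B3LYP-D3(BJ)/def2-SVP in the gas phase. On that second quantity, the blind forecast of -68.0 kcal/mol for the reaction energy in electronic energy between the separate, relaxed molecules of the two sides at ωB97M-V/def2-TZVP//B3LYP-D3(BJ)/def2-SVP in the gas phase came out 32.4 kcal/mol too high.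

The same saddle point can also be quoted from another starting point. The two molecules meet in a complex on the way, and from there the computed result is a barrier in electronic energy above the complex of the two partners at ωB97M-V/def2-TZVP//B3LYP-D3(BJ)/def2-SVP in the gas phase that comes to 5.2 kcal/mol. At the level of the geometries themselves, counted from the complex of the two partners the barrier in electronic energy at B3LYP-D3(BJ)/def2-SVP in the gas phase is 5.4 kcal/mol higher than counted from the separated molecules. Keep basis-set superposition in mind: with a double-zeta basis, partners that sit close use each other's basis functions, so the complex and the saddle point both come out a few kcal/mol too low relative to the separated molecules.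

Next comes the choice of method on fixed structures: keeping the structures of the saddle point and of the minima on both sides as B3LYP-D3(BJ)/def2-SVP gave them, the barrier in electronic energy above the separated molecules in the gas phase is -2.6 kcal/mol at B3LYP-D3(BJ)/def2-SVP, -4.1 kcal/mol at B3LYP-D3(BJ)/6-31G(d), -3.2 kcal/mol at PBE0-D3(BJ)/def2-SVP, 1.1 kcal/mol at ωB97X-D/6-311+G(d,p) and 1.5 kcal/mol at ωB97M-V/def2-TZVP. Taking the shifts one by one, set against B3LYP-D3(BJ)/def2-SVP, B3LYP-D3(BJ)/6-31G(d)//B3LYP-D3(BJ)/def2-SVP lowers the barrier, counted from the separated molecules, by 1.4 kcal/mol, both in electronic energy in the gas phase. With the other functional in the same basis, set against B3LYP-D3(BJ)/def2-SVP, PBE0-D3(BJ)/def2-SVP//B3LYP-D3(BJ)/def2-SVP moves the barrier, counted from the separated molecules, by 0.6 kcal/mol, which counts as about the same, both in electronic energy in the gas phase. For the range-separated functional, set against B3LYP-D3(BJ)/def2-SVP, ωB97X-D/6-311+G(d,p)//B3LYP-D3(BJ)/def2-SVP raises the barrier, counted from the separated molecules, by 3.7 kcal/mol, both in electronic energy in the gas phase.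

The medium is left. For acetonitrile, going from the gas phase to the SMD (solvation model based on density) continuum model of acetonitrile at B3LYP-D3(BJ)/def2-SVP, in electronic energy, moves the barrier, counted from the separated molecules, by 0.5 kcal/mol, which counts as about the same. For toluene, going from the gas phase to the SMD (solvation model based on density) continuum model of toluene at B3LYP-D3(BJ)/def2-SVP, in electronic energy, moves the barrier, counted from the separated molecules, by 0.7 kcal/mol, which counts as about the same.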